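`[N-:2]=[N+:5]=[O:8].C1CC1[CH:3]=[CH2:1]>>C1CC1[C@@H:3]1[N:2]=[N:5][O:8][CH2:1]1`

`[N-:2]=[N+:5]=[O:8].COC(=O)O[CH:3]=[CH2:1]>>COC(=O)O[C@H:3]1[N:2]=[N:5][O:8][CH2:1]1`

Read from left to right, both reactions drawn here are of one class: each is a 1,3-dipolar cycloaddition of nitrous oxide to an alkene.

The single change between the two structures is the group on C3: a cyclopropyl ring in the cyclopropyl member, a methoxycarbonyloxy group in the methoxycarbonyloxy member. Nitrous oxide is drawn as a chain of three atoms, with N2 at one end bearing the formal negative charge, N5 in the centre bearing the formal positive charge, and O8 at the other end. Each alkene has its double bond between C1, an unsubstituted methylene end, and C3, which bears one hydrogen and the varied group. In both reactions two bonds form, O8-C1 and N2-C3. No bond breaks outright: C1-C3 drops to a single bond, and so does O8-N5, while N2-N5 is drawn double on both sides. The varied group sits directly on C3, an atom that gains a bond. In the cyclopropyl member, a carbon of the three-membered ring is attached to C3; in the methoxycarbonyloxy member, an oxygen is attached to it, and that oxygen leads on to a carbonyl carbon bearing a methoxy group. Each product is a five-membered ring of C3, N2, N5, O8 and C1, with the varied group intact on C3, now a stereocentre.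

One set of geometries, from B3LYP-D3(BJ)/def2-SVP, serves both levels; both members' barriers are counted from the separated molecules; which barrier is the lower is said only for gaps over 1.0 kcal/mol; all barriers here are electronic energies in the gas phase.

For the cyclopropyl member the barrier at B3LYP/def2-SVP is 29.4 kcal/mol, for the methoxycarbonyloxy member it is 33.4 kcal/mol: the cyclopropyl member has the lower one, by 4.0 kcal/mol.

At B3LYP-D3(BJ)/def2-SVP, the cyclopropyl member has a barrier of 24.8 kcal/mol and the methoxycarbonyloxy member one of 28.1 kcal/mol; the gap is 3.3 kcal/mol, and the lower barrier is the cyclopropyl member's.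

Between B3LYP/def2-SVP and B3LYP-D3(BJ)/def2-SVP the two barriers move by -4.6 kcal/mol (the cyclopropyl member) and -5.3 kcal/mol (the methoxycarbonyloxy member); taken as the methoxycarbonyloxy member's barrier less the cyclopropyl member's, the gap is +4.0 kcal/mol at B3LYP/def2-SVP and +3.3 kcal/mol at B3LYP-D3(BJ)/def2-SVP, a move of 0.7 kcal/mol.

Over 107 counted pairs, made of 124 reactions of this class, the same change of level moves a barrier by 5.6 kcal/mol in the median and a pair's gap by 0.3 kcal/mol, sizes without sign; eight of ten gaps move by 0.8 kcal/mol or less; 55 of the pairs have a gap that is called at B3LYP/def2-SVP: at B3LYP-D3(BJ)/def2-SVP the order is kept in 50 of these, turned round in none and too close to call in 5; the count holds this pair too.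

With a further pair of the class in view, the gap at B3LYP/def2-SVP stands for the gap at B3LYP-D3(BJ)/def2-SVP, give or take 0.8 kcal/mol in eight cases of ten; a single barrier is another matter: its median move, 5.6 kcal/mol, is at least twice the gap's, 0.3 kcal/mol; what is counted is how the change of level carries through a pair, not the error of either level.

With 0.7 kcal/mol, the move of this pair's gap lies within the 0.8 kcal/mol that eight of ten keep; the order of the two holds, with the cyclopropyl member the lower at B3LYP/def2-SVP as at B3LYP-D3(BJ)/def2-SVP.

How often such an estimate holds was counted on some computed cases of the class; for further cases it may hold less often.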